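Student: Can you walk me through this step, `CO[Si:3]C.Clc1ccc([SiH3:5])cc1>>CO[Si@H:3](C)[SiH2:5]c1ccc(Cl)cc1`, starting from the structures?

Tutor: Three bonds have to change: Si3-Si5 forms, Si3-H5 forms, and Si5-H5 breaks. That makes two new bonds and one lost bond, and H5 is the atom that changes partners.

Read the left side of the arrow with those labels in mind. Si3 carries a methoxy group, bonded through its oxygen, and a methyl group, and those two are all it carries. Si5 stands on a benzene ring with chlorine in the para position, and it bears three hydrogens, H5 among them.

Now read the right side. Si3 has four different substituents: the methoxy group, the methyl group, the former H5 and Si5. It is therefore a stereocentre, and the drawing gives it one definite configuration. Si5 keeps the ring and two hydrogens, and it is now bonded to Si3. The ring, the chlorine, the methoxy group and the methyl group stay as drawn on both sides.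

As drawn, from left to right, this step is an insertion of a silylene into the Si-H bond of a hydrosilane.

Two conventions apply to everything that comes next. What follows is electronic energy at B3LYP-D3(BJ)/def2-SVP in the gas phase, with each barrier counted from the complex of the two partners, wherever nothing else is named. The bond orders are of Wiberg's kind, in the IAO basis.

Now take the path from the reactant end. The atoms to watch are Si3, Si5 and H5, so keep all three labelled bonds in view. At 1% of the stretch of the path in which the bonds change, the electronic energy at B3LYP-D3(BJ)/def2-SVP in the gas phase is 2.3 kcal/mol above the complex of the two partners, with Si3-Si5 at 3.23 Å (bond order 0.09), Si3-H5 at 2.41 Å (0.07), Si5-H5 at 1.50 Å (0.87).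

Where does the transition state lie? The transition state comes at 72% of the stretch of the path in which the bonds change.

How far have the three bonds changed there, judged by bond order? The three forming and breaking bonds have made 59% of their change in bond order at the transition state, on average: by that measure (under 40% early, over 60% late) it is central; where it lies on the way, in per cent of the stretch, is another measure.

How high is that transition state? The calculation gives a barrier that comes to 12.2 kcal/mol above the complex of the two partners, in electronic energy at B3LYP-D3(BJ)/def2-SVP in the gas phase. Beside it stands a barrier that comes to 11.0 kcal/mol above the complex of the two partners, in electronic energy at ωB97M-V/def2-TZVP//B3LYP-D3(BJ)/def2-SVP in the gas phase. The path has a single stage.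

Now return to H5. How do Si3-H5 and Si5-H5 stand at the close of the stretch? At 97% of the stretch of the path in which the bonds change, the electronic energy at B3LYP-D3(BJ)/def2-SVP in the gas phase is 2.0 kcal/mol above the complex of the two partners, with Si3-Si5 at 2.30 Å (bond order 0.91), Si3-H5 at 1.57 Å (0.79), Si5-H5 at 2.21 Å (0.08).

Mind this: the point at 97% of that stretch is not the path's end: its energy stands 36.7 kcal/mol above the minimum at the product end of the path. The step carries a reaction energy of -34.7 kcal/mol between the minima at the two ends of the path, in electronic energy at B3LYP-D3(BJ)/def2-SVP in the gas phase.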